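The bonds that have to be made and broken carry their atom labels in the drawn reaction: `C[C:8](C)([O:4]N)[NH:3][CH:1]=O>>C[C:8](C)=[NH:3].N[O:4][CH:1]=O`. What changes in this step is this: a carbon-oxygen bond forms, a carbon-nitrogen bond breaks, a carbon-oxygen bond breaks and a carbon-nitrogen single bond becomes a double bond; the class of this step holds steps that start from one molecule, taken from two public data sets and computed anew, that share one pattern of such changes with it. Of a structure only the changing bonds, and which of them have an atom in common, decide on membership; 10 non-hydrogen atoms is the largest member's size. The reactant is one open-chain molecule built round C8, a carbon that bears two methyl groups, the oxygen O4 and the nitrogen N3. O4 carries a terminal amino group through a nitrogen-oxygen single bond. N3 carries one hydrogen and the formyl carbon C1, so that N3 and C1 make up a formamide unit. C1 bears one hydrogen and a doubly bonded oxygen. Every species is drawn with no formal charge. Three bonds are drawn as made or broken between the labelled atoms: C1-O4 forms, joining the formyl carbon to the oxygen, and N3-C1 breaks and C8-O4 breaks. C8-N3 rises to a double bond. At the saddle point C1, N3, C8 and O4 form a ring of four atoms. The products are two separate molecules: an imine, whose N3 bears one hydrogen and a double bond to C8, and a formate ester, whose O4 bears the formyl carbon C1 and the amino group. In this class one molecule passes through the saddle point; its barriers here are measured from the minimum at the reactant end of the path, at B3LYP-D3(BJ)/def2-SVP, gas phase, on that level's own geometries and harmonic frequencies. The zero-point energy is the vibrational energy left at absolute zero; the saddle point's share less the starting point's is added to the electronic barrier. This step's barrier: 52.0 kcal/mol in electronic energy, 49.4 kcal/mol with zero-point energy; the correction is -2.6 kcal/mol. 134 of this class's steps give a median correction of -3.2 kcal/mol; their middle four fifths span -4.0 kcal/mol to -2.3 kcal/mol; the step told here lies inside that range. On a further step of the class take 3.2 kcal/mol off the electronic barrier and keep a margin of 0.9 kcal/mol: that held in at least four of five counted steps. Here: 48.8 kcal/mol with the median correction, 49.4 kcal/mol by the calculation: 0.6 kcal/mol apart, inside the margin.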